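Here is the step on the board: `c1ccc(O[C:7](=[CH:8]/[CH:1]=[CH2:6])/[CH:5]=[CH:9]\[CH3:3])cc1>>c1ccc(O[C:7](/[CH:8]=[CH:1]\[CH3:6])=[CH:5]/[CH:9]=[CH2:3])cc1`. The forecaster reasoned that the two sides had the same constitution and that the step would therefore be thermoneutral.

Before we follow that thought, read the drawing yourself. What moves? H3 leaves C3, the methyl end of the chain, and arrives on C6, the methylene end. The H3-C3 bond breaks and the H3-C6 bond forms. Now take a pencil and walk along the chain from C3 to C6. C3-C9 rises to a double bond, C9-C5 drops to a single bond, C5-C7 rises to a double bond, C7-C8 drops to a single bond, C8-C1 rises to a double bond, and C1-C6 drops to a single bond. A phenoxy group sits on C7, in the middle of that chain. The step drawn here, read from left to right, is a [1,7]-sigmatropic hydrogen shift.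

So what did the forecaster make of all this? The transition state should sit exactly midway, with H3 shared equally between C3 and C6. It reasoned that neither end would be favoured. The forecaster argued that both partial bonds to H3 should be stretched to the same length. And the height of the climb? The forecaster judged that the long chain could reach the required geometry, and that this would keep the barrier beneath those of shorter shifts. The phenoxy oxygen was expected to feed electron density into the chain. That group should ease the barrier a little compared with a bare triene.

You now carry three questions into the calculation. How high is the climb, how long are the two partial bonds, and where on the path does the saddle point lie?

The calculation locates a saddle point with a single imaginary frequency of 1499i cm-1, and the path runs in one stage. For the energies, barriers are counted from the reactant at its lowest located minimum; unless something else is named they are given in electronic energy, in the gas phase, at B3LYP-D3(BJ)/def2-SVP. Across the whole step the calculation has a 0.0 kcal/mol reaction energy in electronic energy between the separate, relaxed molecules of the two sides at B3LYP-D3(BJ)/def2-SVP in the gas phase.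

How high is the climb, then? The computed answer is a 20.4 kcal/mol barrier in electronic energy above the reactant at its lowest located minimum at B3LYP-D3(BJ)/def2-SVP in the gas phase. The blind forecast of 23.0 kcal/mol for the barrier in electronic energy above the reactant at its lowest located minimum at B3LYP-D3(BJ)/def2-SVP in the gas phase was 2.6 kcal/mol too high.

Now look at the hydrogen itself, beginning at the end it leaves. H3 sits on C3 with an H3-C3 distance of 1.11 Å at the reactant end of the path, and the optimised saddle point has an H3-C3 distance of 1.38 Å at the transition state. The forecast of 1.42 Å for H3-C3 was 0.04 Å too long, which counts as a hit.

What about the end where it arrives? The same structure has an H3-C6 distance of 1.37 Å. The forecast of 1.42 Å for H3-C6 was 0.05 Å too long, which counts as a hit. The path closes with an H3-C6 distance of 1.11 Å at the product end of the path.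

One convention for what comes next: by bond order is meant the Wiberg bond order in the IAO basis, by charge the IAO charge. Stay at the saddle point and look at the two bonds to H3, which show an H3-C3 bond order of 0.45 at the transition state and an H3-C6 bond order of 0.46. And the chain? One set of chain bonds stands at a C3-C9 bond order of 1.37, a C5-C7 bond order of 1.36 and a C8-C1 bond order of 1.46. The alternating set stands at a C9-C5 bond order of 1.46, a C7-C8 bond order of 1.36 and a C1-C6 bond order of 1.37.

What do the atoms at the business end carry? H3 has 0.15 e on H3 at the reactant end of the path and 0.16 e on H3 at the transition state. For C3 the figures are -0.39 e on C3 at the reactant end of the path and -0.34 e on C3 at the transition state. For C6 they are -0.29 e on C6 at the reactant end of the path and -0.34 e on C6 at the transition state.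

Last question: where on the path are you at the saddle point? H3-C3 has made 52% of its change in bond order, and H3-C6 has made 49% of its change in bond order. The two forming and breaking bonds have made 51% of their change in bond order on average, and the transfer of H3 comes with a synchronicity of 0.97 at the transition state. Look at the motion as well: of the stretching of the two forming and breaking bonds in the imaginary mode, H3-C3 makes up 50%, and of the stretching of the two forming and breaking bonds in the imaginary mode, H3-C6 makes up 50%. The blind forecast that the transition state would be central holds: the saddle point is central.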